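In `C[Se@:1](=[O:9])[C:4](C)(C)[CH2:3]C1CCC1>>C[Se:1][OH:9].C[C:4](C)=[CH:3]C1CCC1`, a methyl group and a doubly bonded oxygen, O9, sit on Se1, and Se1 is joined to C4. C4 carries two methyl groups and bears no hydrogen. Its neighbour C3 carries a cyclobutane ring, H3 and one other hydrogen. As drawn, from left to right, this step is a selenoxide syn elimination. The reactant is a single neutral molecule, and the step splits it into two neutral molecules. The oxygen that takes H3 is the one on Se1, and H3 comes from the carbon next to C4, within the same molecule. Two bonds break, H3-C3 and C4-Se1, and one forms, H3-O9. In the selenium product `C[Se:1][OH:9]`, Se1 now bears its methyl group and O9 through a single bond, and O9 bears the former H3. In the other product `C[C:4](C)=[CH:3]C1CCC1`, C3-C4 rises to a double bond: C4 now bears its two methyl groups, and C3 bears the cyclobutane ring and one hydrogen. The geometries come from B3LYP-D3(BJ)/def2-SVP; the barriers, electronic energies in the gas phase, count from the reactant at its lowest located minimum. This step's barrier reads 17.2 kcal/mol at B3LYP-D3(BJ)/def2-SVP and 19.2 kcal/mol at B3LYP-D3(BJ)/def2-TZVP, a move by +2.0 kcal/mol. In its class the 151 steps computed alike have a median move of +2.6 kcal/mol; eight of ten are found in the span from +1.6 kcal/mol to +3.2 kcal/mol: this step lies inside that span. The B3LYP-D3(BJ)/def2-TZVP barrier of a next step computed alike is estimated from its B3LYP-D3(BJ)/def2-SVP barrier by adding the class's median, and 1.0 kcal/mol is the allowance: for eight of ten or more of the counted steps the allowance was enough. Taken as it is, this step's barrier at B3LYP-D3(BJ)/def2-SVP misses the one at B3LYP-D3(BJ)/def2-TZVP by 2.0 kcal/mol; adding the median gives 19.8 kcal/mol and leaves 0.6 kcal/mol: within the allowance. This step belongs to the 151 steps counted.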